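`C=C[C:5]#[N+:4][O-:1].CS[C:2]1=[CH:6]C(=O)C=CC1=O`

You have two bonds to make in this step, C5-C2 and O1-C6, and the drawing shows both: `C=C[C:5]#[N+:4][O-:1].CS[C:2]1=[CH:6]C(=O)C=CC1=O>>C=C[C:5]1=[N:4][O:1][C@@H:6]2C(=O)C=CC(=O)[C@:2]12SC`. What has to break? Nothing comes apart as drawn. C2-C6 drops to a single bond, and C5-N4 goes from a triple bond to a double bond.

Now read the two partners. In the open-chain molecule, C5 carries a vinyl group, N4 bears the formal positive charge and O1 the formal negative one. In the six-membered ring with its two ketone groups, C2 carries the methylthio group and its neighbour C6 carries a hydrogen. The product keeps that six-membered ring and has a new five-membered ring fused to it at C2 and C6. As drawn, from left to right, this step is a 1,3-dipolar cycloaddition of a nitrile oxide to an alkene.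

Where was the geometry found? The saddle point and the minima on both sides were optimised at B3LYP-D3(BJ)/def2-SVP, and at the saddle point the reacting atoms form a ring of five atoms. Every other level in this case is a single point on those geometries. Two questions are open for you. What does a change of level do to the barrier? And how high is the barrier at each level?

Unless the sentence names something else, read every energy as electronic energy at B3LYP-D3(BJ)/def2-SVP in the gas phase and every barrier as measured from the separated molecules.

Start with the level that keeps the basis set and swaps the functional. With B3LYP-D3(BJ)/def2-SVP as the reference, PBE0-D3(BJ)/def2-SVP//B3LYP-D3(BJ)/def2-SVP moves the barrier, counted from the separated molecules, by no more than 0.2 kcal/mol, in electronic energy in the gas phase: the two values count as about the same. Now try a third functional on that same basis set. With B3LYP-D3(BJ)/def2-SVP as the reference, ωB97X-D/def2-SVP//B3LYP-D3(BJ)/def2-SVP gives a barrier, counted from the separated molecules, that is 3.8 kcal/mol higher, in electronic energy in the gas phase. Next, keep this functional and change the basis set. With B3LYP-D3(BJ)/def2-SVP as the reference, ωB97X-D/6-311+G(d,p)//B3LYP-D3(BJ)/def2-SVP gives a barrier, counted from the separated molecules, that is 5.6 kcal/mol higher, in electronic energy in the gas phase.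

So what are the barriers themselves? Begin with the level of the geometry, where the calculation gives a barrier of 9.7 kcal/mol at B3LYP-D3(BJ)/def2-SVP in the gas phase, in electronic energy, above the separated molecules. Taking the levels in the same order, you then meet a barrier of 9.5 kcal/mol at PBE0-D3(BJ)/def2-SVP//B3LYP-D3(BJ)/def2-SVP in the gas phase, in electronic energy, above the separated molecules. Next in line stands a barrier of 13.5 kcal/mol at ωB97X-D/def2-SVP//B3LYP-D3(BJ)/def2-SVP in the gas phase, in electronic energy, above the separated molecules. The fourth entry is a barrier of 15.3 kcal/mol at ωB97X-D/6-311+G(d,p)//B3LYP-D3(BJ)/def2-SVP in the gas phase, in electronic energy, above the separated molecules.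

Now turn to the product side, and keep the same order of levels. You start from a reaction energy of -28.6 kcal/mol at B3LYP-D3(BJ)/def2-SVP in the gas phase, in electronic energy, between the separate, relaxed molecules of the two sides. Beside it you can place a reaction energy of -34.8 kcal/mol at PBE0-D3(BJ)/def2-SVP//B3LYP-D3(BJ)/def2-SVP in the gas phase, in electronic energy, between the separate, relaxed molecules of the two sides. Then comes a reaction energy of -35.5 kcal/mol at ωB97X-D/def2-SVP//B3LYP-D3(BJ)/def2-SVP in the gas phase, in electronic energy, between the separate, relaxed molecules of the two sides. The fourth entry is a reaction energy of -32.8 kcal/mol at ωB97X-D/6-311+G(d,p)//B3LYP-D3(BJ)/def2-SVP in the gas phase, in electronic energy, between the separate, relaxed molecules of the two sides.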